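Bonds to make and break, read off the drawn reaction `N#Cc1cccc([C:8]#[N+:3][O-:1])c1.COC(=O)[C:4]#[C:2]C(F)(F)F>>COC(=O)[c:4]1[c:8](-c2cccc(C#N)c2)[n:3][o:1][c:2]1C(F)(F)F`: C8-C4 and O1-C2 are the two new ones, and no bond is lost outright. N3-O1, C8-N3 and C4-C2 link atoms that are already bonded, and each survives as a bond in the product.

As drawn, from left to right, this step is a 1,3-dipolar cycloaddition of a nitrile oxide to an alkyne.

Now the account, atom by atom, for when I come back to this. On the left stands the nitrile oxide. C8 is triple-bonded to N3, N3 carries the formal positive charge, and O1 is single-bonded to N3 and carries the formal negative charge. C8 has one other neighbour, a carbon of a benzene ring, and that ring has a cyano group meta to C8. The cyano group is unlabelled and is drawn the same on both sides of the arrow.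

The other molecule is an alkyne with no hydrogen on either triple-bonded carbon. C4 bears a methyl ester group, attached through its carbonyl carbon, and C2 bears a trifluoromethyl group. The two alkyne carbons carry different groups, so the pairing of the ends matters. As drawn, the aryl-bearing C8 bonds to the ester-bearing C4, and the negatively charged O1 bonds to the trifluoromethyl-bearing C2.

Going round the product: C4 is bonded to C8, C8 to N3, N3 to O1, O1 to C2, and C2 back to C4. That is a ring of five atoms, an isoxazole, and the formal charges of the nitrile oxide are gone from the drawing. C8-N3 and C4-C2, both drawn triple on the left, are ring bonds on the right, and N3-O1 is a ring bond there as well. Each group stays on its carbon: the cyanophenyl group on C8, the ester on C4, the trifluoromethyl group on C2. The ester-bearing C4 therefore stands between the other two substituted ring carbons, and N3 and O1 carry no substituent.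

At the saddle point the reacting atoms C8, N3, O1, C2 and C4 form a ring of five atoms. The path from there was followed down to both ends. How far have C8-C4 and O1-C2 come at that point?

How far a bond has come means the share that it has made of its change in Wiberg bond order between the path's two ends; energies are electronic, at B3LYP-D3(BJ)/def2-SVP, in the gas phase, counted from the complex of the two partners. 13.4 kcal/mol up to the saddle point, -74.2 kcal/mol from end to end of the path. The saddle point in numbers: C8-C4 2.27 Å (bond order 0.23) and O1-C2 2.14 Å (bond order 0.26). On the mean the two forming bonds have come 20% of their way at the saddle point; the 118 steps of its class computed alike show a median of 18%, eight of ten between 16% and 20%: this step lies at the upper edge of that span, within a point of its end. These steps split at their median reaction energy, -76.2 kcal/mol: the more downhill half has its saddle points at a median of 17%, the other half at 19%: in this class the bonds have come less far at the saddle points of the more downhill steps; this step is of the less downhill half. Three classes, computed alike and ordered by their median reaction energies, each with that median and, behind it, the median of how far the bonds have come at its saddle points: this step's class, 118 steps: -76.2 kcal/mol, 18%; a 1,3-dipolar cycloaddition of an azide to an alkene, 434 steps: -21.0 kcal/mol, 35%; a [1,5]-sigmatropic hydrogen shift, 508 steps: -3.4 kcal/mol, 49%. Within 2 points of the median of this step's class: there lie eight of ten or more of its steps, and so much a next step of the class has to allow for; less far the more downhill that next step is.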